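Exam question: how high is the barrier of the step below, and which numbers can stand for it?

The reaction as drawn is `C1[C@@]2(C[C@@]3([N:8](C)C)C[C@@H](C2)c2c(cccc2)[C@@H]1C3)C.[CH3:3][Br:2]>>C1[C@@]2(C[C@H]3C[C@](C)(C[C@@H]1c1c3cccc1)C2)[N+:8](C)([CH3:3])C.[Br-:2]`. N8 is a tertiary amine nitrogen: it carries two methyl groups and a ring carbon of the polycyclic framework. That ring carbon bears no hydrogen, and its other three neighbours are methylene groups. The framework also holds a fused benzene ring and, on another ring carbon, one further methyl group. C3 is the carbon of a methyl group, and Br2 is bonded to it. In the product N8 bears three methyl groups and the ring carbon and has a formal positive charge, and Br2 stands alone as bromide. The step is a displacement of halide from an alkyl halide by a tertiary amine. N8-C3 forms and C3-Br2 breaks.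

How high is the saddle point between these two sides, in which kind of energy, and counted from what? For a first answer, barriers start from the separated molecules, as gas-phase electronic energy, except where stated. The origin of both geometries and energies is OrbMol v2, which is a neural network potential. The substrate and the bromomethane face a 22.7 kcal/mol barrier above the separated molecules, in electronic energy. The barrier belongs to one starting conformer.

What does free energy make of this? In the treatment of low modes after Grimme, each vibration's entropy lies between that of a harmonic oscillator and that of a free rotor, the softer vibrations sitting closer to the rotor, while zero-point energy and enthalpy stay harmonic. In free energy (low modes after Grimme, 298 K, 1 atm), the barrier from the separate molecules lies 13.7 kcal/mol higher than in electronic energy. The calculation places a 36.4 kcal/mol barrier above the separate molecules, in free energy on this step.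

What happens when the zero of the count moves? The same saddle point also carries a 26.0 kcal/mol barrier above the partners' complex, in electronic energy. The electronic barrier is 3.3 kcal/mol higher from the partners' complex than from the separate molecules. Its free-energy counterpart is a 29.5 kcal/mol barrier above the complex of the two partners, in free energy. The potential stands in for ωB97M-V with def2-TZVPD.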